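`CO/[CH:8]=[CH:7]/[CH:2]=[CH:6]/C.FC(F)(F)[CH:1]=[O:4]>>CO[C@H:8]1[CH:7]=[CH:2][C@@H:6](C)[C@@H:1](C(F)(F)F)[O:4]1`

`CO/[CH:8]=[CH:7]/[CH:2]=[CH:6]/C.C[CH:1]=[O:4]>>CO[C@@H:8]1[CH:7]=[CH:2][C@H:6](C)[C@H:1](C)[O:4]1`

As drawn, from left to right, either reaction is a hetero-Diels-Alder reaction of a diene with a heterodienophile.

The trifluoromethyl member and the methyl member share one diene, an open chain of the four carbons C8, C7, C2 and C6, in which the double bonds C7-C8 and C6-C2 are joined through the single bond C2-C7. A methoxy group stands on C8 and a methyl group on C6. Each partner is an aldehyde whose carbon C1 carries a double bond to the oxygen O4. Both reactions make the same two new bonds, C6-C1 and C8-O4, and no atom pair is parted. C6-C2, C7-C8 and C1-O4 each drops to a single bond, and C2-C7 rises to a double bond. The one group that is changed sits on C1: the aldehyde of the trifluoromethyl member is trifluoroacetaldehyde, and that of the methyl member is acetaldehyde. This group therefore stands directly on a reacting atom, one that gains a bond. Each product is a six-membered ring of O4, C8, C7, C2, C6 and C1, with its one carbon-carbon double bond at C2-C7. In it, C8 carries the methoxy group, C6 the methyl group and C1 the changed group, and these three ring carbons are stereocentres.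

The two barriers have the same kind of zero: the separated molecules; a gap is called only where it is larger than 1.0 kcal/mol; the barriers are given in electronic energy, in the gas phase; each structure is the one optimised at B3LYP-D3(BJ)/def2-SVP, whatever the level of its energy. The barriers at B3LYP-D3(BJ)/def2-SVP are 4.5 kcal/mol for the trifluoromethyl member and 15.8 kcal/mol for the methyl member: the two lie 11.3 kcal/mol apart, and the trifluoromethyl member has the lower barrier. At B3LYP-D3(BJ)/def2-TZVP the calculation gives 9.7 kcal/mol for the trifluoromethyl member and 19.4 kcal/mol for the methyl member: the trifluoromethyl member has the lower barrier, by 9.7 kcal/mol. The change from B3LYP-D3(BJ)/def2-SVP to B3LYP-D3(BJ)/def2-TZVP moves the trifluoromethyl member's barrier by +5.2 kcal/mol and the methyl member's by +3.6 kcal/mol; the gap, the methyl member's barrier less the trifluoromethyl member's, goes from +11.3 kcal/mol to +9.7 kcal/mol: a move of 1.6 kcal/mol. With 509 pairs of 516 reactions of this class counted, by size, the median move is 3.8 kcal/mol for a barrier and 0.3 kcal/mol for a gap, and eight gaps of ten move by 0.9 kcal/mol or less; among the 357 pairs with a called gap at B3LYP-D3(BJ)/def2-SVP the order is the same at B3LYP-D3(BJ)/def2-TZVP for 334, the other way round for 1 and too close to call for 22; the count takes in this pair too. Should a further pair of this class come up, take the gap at B3LYP-D3(BJ)/def2-SVP as the estimate of the gap at B3LYP-D3(BJ)/def2-TZVP, usually to within 0.9 kcal/mol; against a gap's 0.3 kcal/mol, a barrier's own median move is 3.8 kcal/mol: twice as much or more; how true either level is lies outside these numbers. Here the gap moves by 1.6 kcal/mol, which is beyond the allowance of 0.9 kcal/mol; and the order stands: the lower barrier is the trifluoromethyl member's at B3LYP-D3(BJ)/def2-SVP and at B3LYP-D3(BJ)/def2-TZVP.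

How often such an estimate holds was counted on some computed cases of the class; for further cases it may hold less often.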